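The reaction as drawn is `[CH2:8]=[CH:1][C@H](CCC(OC)=O)NC(=O)[C@H]1CNCCC1.c1cc(ccc1[C:4]#[N+:9][O-:6])F>>N(C([C@@H]1CCCNC1)=O)[C@@H](CCC(OC)=O)[C@H:1]1[O:6][N:9]=[C:4](c2ccc(F)cc2)[CH2:8]1`. On the left stand two molecules. The substrate carries a vinyl group made of C1 and C8, with C8 as its terminal methylene carbon. C1 is bonded to a stereogenic carbon that bears the amide nitrogen and a chain ending in a methyl ester. The amide carbonyl is attached to a six-membered ring that contains a secondary amine. In the fluorophenyl nitrile oxide, C4 bears the aryl ring and is drawn with a triple bond to N9, which carries a formal positive charge, and N9 is bonded to O6, which carries a formal negative charge. On the right, C8-C4 and C1-O6 form, C8-C1 falls to a single bond, and C4-N9 is drawn as a double bond. The product carries a new five-membered ring.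

The reaction is a cycloaddition of a nitrile oxide to a terminal alkene.

How high does the barrier lie, and how long are the two new bonds at the transition state? The forecaster was given the structures, the changing bonds, the method and the questions, but no number. The forecaster judged the vinyl group to be an unactivated alkene beside a slightly electron-poor allylic carbon, and it expected no strong electronic acceleration. The forecaster thought that the para-fluorophenyl group would have a small net effect on the dipole. Some of the conjugation between that group and the dipole should be lost on bending at the saddle point. The forecaster reasoned that the main costs would be bending the nearly linear carbon-nitrogen-oxygen unit and distorting the alkene. Early bonding should repay these costs only in part. The forecaster expected C8-C4 to be the more advanced bond at the transition state, with an unhindered terminal carbon and a larger frontier orbital coefficient at the carbon end of the dipole as its reasons. The forecaster expected C1-O6 to be the less advanced bond, partly on account of the substituent at C1.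

The energy of the step comes next. Geometries and energies rest on a neural network potential named OrbMol v2. The potential approximates ωB97M-V/def2-TZVPD. Energies and geometries both carry a correction from a small network taught on similar steps at the potential's target DFT level. The zero is the complex of both partners, with gas-phase electronic energy. For the barrier the calculation gives an 18.1 kcal/mol barrier. The blind guess of 15.0 kcal/mol for the barrier ended up 3.1 kcal/mol too low. The same step carries a -46.8 kcal/mol reaction energy between the minima at either end. Just one starting conformer and arrangement of the partners was followed.

How far have the bonds changed at the transition state? GFN2-xTB supplied charges and Wiberg bond orders. The new bonds appear there with a bond order of 0.25 for C8-C4 at the saddle and a bond order of 0.17 for C1-O6. The same structure has a bond order of 1.71 for C8-C1, a bond order of 2.06 for C4-N9 and a bond order of 1.38 for N9-O6.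

Now the lengths of the new bonds. The new ring has a C8-C4 separation of 1.50 Å in the path's last minimum and C1-O6 measuring 1.45 Å at the product end of the path. The optimised saddle point has C8-C4 of length 2.20 Å. The forecast of 2.25 Å for C8-C4 lay 0.05 Å too long. The carbon-oxygen contact appears with C1-O6 of length 2.33 Å at the saddle. The forecast of 2.42 Å for C1-O6 came out 0.09 Å too long.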